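`CO[C:3]1=[C:4](OC)[CH2:9][S:6](=O)(=O)[CH2:7]1>>CO[C:3]([C:4](OC)=[CH2:9])=[CH2:7].O=[S:6]=O`

`CO[C:3]1=[C:4](OC(C)C)[CH2:9][S:6](=O)(=O)[CH2:7]1>>CO[C:3]([C:4](OC(C)C)=[CH2:9])=[CH2:7].O=[S:6]=O`

Read from left to right, both reactions drawn here are of one class: each is a cheletropic loss of sulfur dioxide from a 3-sulfolene to a diene.

One swap separates the two structures: the methoxy member carries a methoxy group on C4, and the isopropoxy member carries an isopropoxy group on that same carbon. The rest of the drawing is shared, and these notes cover both members at once. Each reactant is a five-membered ring with one sulfur in it, and that sulfur bears two oxygens. Going round the ring: S6, C7, C3, C4, C9, back to S6. C3 and C4 are the doubly bonded pair, and C3 carries a methoxy group in both members. C7 and C9 are the methylene carbons on either side of sulfur. C9-S6 and C7-S6 break. No bond forms between atoms that were apart. In the carbon chain, C4-C3 drops to a single bond, while C9-C4 and C3-C7 each rise to a double bond. The changed group sits on C4, which keeps all its neighbours; C4 is next to C9, a carbon that loses its bond to sulfur. Two molecules come out: sulfur dioxide, made of S6 and its two oxygens, and a diene with the carbons C7, C3, C4, C9 in a row, methylene ends at C7 and C9, and both alkoxy groups still on C3 and C4.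

The zero of both barriers is the reactant at its lowest located minimum; gaps of 1.0 kcal/mol or less are left uncalled; the geometries come from B3LYP-D3(BJ)/def2-SVP for both kinds of energy, the harmonic frequencies from the same level; all barriers here come from one level, B3LYP-D3(BJ)/def2-SVP, in the gas phase; a free energy here means 298.15 K and an ideal gas at 1 atm for every molecule.

In electronic energy, the methoxy member has a barrier of 19.6 kcal/mol and the isopropoxy member one of 18.1 kcal/mol: the isopropoxy member has the lower one, by 1.5 kcal/mol.

In free energy the calculation gives 17.2 kcal/mol for the methoxy member and 16.4 kcal/mol for the isopropoxy member; with 0.8 kcal/mol between the two, the barriers are too close to call.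

The methoxy member's barrier moves by -2.4 kcal/mol from electronic energy to free energy, the isopropoxy member's by -1.7 kcal/mol; the gap between the two, counted as the isopropoxy member's barrier less the methoxy member's, changes from -1.5 kcal/mol to -0.8 kcal/mol, by 0.7 kcal/mol.

For the 397 pairs counted in this class, which 293 reactions make up, a barrier's move has a median size of 2.5 kcal/mol, a gap's move one of 0.4 kcal/mol, and eight of ten gaps move by no more than 1.2 kcal/mol; 225 of the pairs have a gap that is called in electronic energy: in free energy the order is kept in 179 of these, turned round in none and too close to call in 46; this pair is among those counted.

When a further pair of the class is taken up, the estimate of the gap in free energy is the gap in electronic energy, to within 1.2 kcal/mol in eight cases of ten; the barriers themselves move at least twice as far: 2.5 kcal/mol in the median against 0.4 kcal/mol; none of these numbers says how accurate the harmonic treatment is.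

This pair's own move of the gap, 0.7 kcal/mol, lies within the 1.2 kcal/mol of eight in ten; the isopropoxy member has the lower barrier in electronic energy; in free energy the two are too close to call.

How often such an estimate holds was counted on some computed cases of the class; for further cases it may hold less often.

Outside that comparison, on the same geometries, the more reliable ωB97M-V/def2-TZVP gives electronic barriers of 32.2 kcal/mol for the methoxy member and 32.4 kcal/mol for the isopropoxy member. By those values the two barriers are too close to rank.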